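Question: given `Br[C:7]#[N+:8][O-:2].CC[C:6]#[C:1]C(=O)OC>>CC[c:6]1[o:2][n:8][c:7](Br)[c:1]1C(=O)OC`, which bonds change, and what barrier does the step have?

Answer: C7-C1 and O2-C6 have to be made, and no bond is drawn as breaking outright. As drawn, from left to right, this step is a 1,3-dipolar cycloaddition of a nitrile oxide to an alkyne. The nitrile oxide `[O-:2][N+:8]#[C:7]Br` is a chain in which C7 carries the bromine and is triple-bonded to N8; N8 bears the formal positive charge and is bonded to O2, which bears the formal negative charge. The alkyne `CC[C:6]#[C:1]C(=O)OC` has its triple bond between C6 and C1: C6 carries an ethyl group and C1 a methyl ester group. The product `CC[c:6]1[o:2][n:8][c:7](Br)[c:1]1C(=O)OC` has a new five-membered ring of O2, N8, C7, C1 and C6, drawn aromatic and free of formal charges, in which C7 bears the bromine, C1 the ester group and C6 the ethyl group. C7-N8 and C1-C6, each triple in its reactant, are ring bonds there.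

Barriers from the separated molecules, in electronic energy, in the gas phase, on geometries optimised at B3LYP-D3(BJ)/def2-SVP. 13.1 kcal/mol at M06-2X/def2-TZVP, 9.8 kcal/mol at ωB97M-V/def2-TZVP: this step's barrier moves by -3.3 kcal/mol between the two. Among the 138 steps of its class computed alike the median move is -3.0 kcal/mol; between -3.8 kcal/mol and -1.6 kcal/mol lie eight of ten: this step lies inside that span. Add the class's median to a barrier at M06-2X/def2-TZVP: in eight of ten or more of these steps the sum lay within 1.4 kcal/mol of the barrier at ωB97M-V/def2-TZVP; on a next step of the class allow for as much. Taken as it is, this step's barrier at M06-2X/def2-TZVP misses the one at ωB97M-V/def2-TZVP by 3.3 kcal/mol; the sum with the median, 10.1 kcal/mol, is 0.3 kcal/mol off, within the allowance. This step is one of the 138 steps counted.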